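I name the bonds, and for that I write the step out: `N#Cc1ccc([N:6]=[N+:8]=[N-:5])cc1.C[C:1]#[C:7]C(F)(F)F>>C[c:1]1[n:6](-c2ccc(C#N)cc2)[n:8][n:5][c:7]1C(F)(F)F`. Two bonds form, N6-C1 and N5-C7. Nothing in the drawing comes apart. N6 carries the ring with the cyano group, C1 carries the methyl group, and C7 carries the trifluoromethyl group. N8 is the middle nitrogen of the chain, bonded to N6 and to N5. The product contains a five-membered ring.

The step drawn here, read from left to right, is a 1,3-dipolar cycloaddition of an azide to an alkyne.

How high is the saddle point between these two ends? How far does that number move when I change the kind of energy? And what happens when I change the level, or surround the molecules with a solvent?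

I fix my convention now: unless the sentence names something else, read every energy as electronic energy at ωB97M-V/def2-TZVP on geometries from B3LYP-D3(BJ)/def2-SVP in the gas phase and every barrier as measured from the separated molecules. For this saddle point, the calculation gives a 19.1 kcal/mol barrier above the separated molecules, in electronic energy at ωB97M-V/def2-TZVP//B3LYP-D3(BJ)/def2-SVP in the gas phase.

I take the kinds of energy one at a time. Zero-point energy is the next stop, and there I have a 19.7 kcal/mol barrier above the separated molecules, in electronic energy with zero-point energy at ωB97M-V/def2-TZVP//B3LYP-D3(BJ)/def2-SVP in the gas phase. Enthalpy comes after it, with a 19.4 kcal/mol barrier above the separated molecules, in enthalpy at ωB97M-V/def2-TZVP//B3LYP-D3(BJ)/def2-SVP in the gas phase.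

The free energy of activation is the free energy of the saddle point minus that of the separated molecules in their standard state. I write that one down as a 31.7 kcal/mol barrier above the separated molecules, in free energy (harmonic, 1 atm) at ωB97M-V/def2-TZVP//B3LYP-D3(BJ)/def2-SVP in the gas phase. Treating the low modes differently, I get a 33.1 kcal/mol barrier above the separated molecules, in free energy (low modes after Grimme, 1 atm) at ωB97M-V/def2-TZVP//B3LYP-D3(BJ)/def2-SVP in the gas phase. Now the standard state: the harmonic treatment has a 29.8 kcal/mol barrier above the separated molecules, in free energy (harmonic, 1 M) at ωB97M-V/def2-TZVP//B3LYP-D3(BJ)/def2-SVP in the gas phase, and the low-mode treatment has a 31.2 kcal/mol barrier above the separated molecules, in free energy (low modes after Grimme, 1 M) at ωB97M-V/def2-TZVP//B3LYP-D3(BJ)/def2-SVP in the gas phase.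

Next I keep the structures and change the method. Level after level on the same structures (the saddle point and the minima on both sides, from B3LYP-D3(BJ)/def2-SVP), the barrier in electronic energy above the separated molecules in the gas phase reads 13.7 kcal/mol at B3LYP-D3(BJ)/def2-SVP, 17.1 kcal/mol at M06-2X/6-31G(d), 21.8 kcal/mol at M06-2X/def2-TZVP and 19.1 kcal/mol at ωB97M-V/def2-TZVP.

One functional appears with two basis sets, and I place each against the starting point in turn. With B3LYP-D3(BJ)/def2-SVP as the reference, M06-2X/6-31G(d)//B3LYP-D3(BJ)/def2-SVP gives a barrier, counted from the separated molecules, that is 3.4 kcal/mol higher, in electronic energy in the gas phase. With B3LYP-D3(BJ)/def2-SVP as the reference, M06-2X/def2-TZVP//B3LYP-D3(BJ)/def2-SVP gives a barrier, counted from the separated molecules, that is 8.1 kcal/mol higher, in electronic energy in the gas phase.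

Last comes the solvent, and I take the two models of one solvent as a pair. The barrier, counted from the separated molecules, moves by 0.8 kcal/mol on the way from the gas phase into a conductor-like polarizable continuum model of acetonitrile, at B3LYP-D3(BJ)/def2-SVP, in electronic energy: the two values count as about the same; the barrier, counted from the separated molecules, moves by 0.1 kcal/mol on the way from the gas phase into the SMD (solvation model based on density) continuum model of acetonitrile, at B3LYP-D3(BJ)/def2-SVP, in electronic energy: the two values count as about the same. The second solvent gets the same treatment. The barrier, counted from the separated molecules, moves by 0.6 kcal/mol on the way from the gas phase into a conductor-like polarizable continuum model of toluene, at B3LYP-D3(BJ)/def2-SVP, in electronic energy: the two values count as about the same; the barrier, counted from the separated molecules, moves by 0.2 kcal/mol on the way from the gas phase into the SMD (solvation model based on density) continuum model of toluene, at B3LYP-D3(BJ)/def2-SVP, in electronic energy: the two values count as about the same.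

Now I look at where the step leads. The path has a reaction energy of -66.1 kcal/mol between the minima at the two ends of the path, in electronic energy at ωB97M-V/def2-TZVP//B3LYP-D3(BJ)/def2-SVP in the gas phase. It also has a reaction energy of -62.6 kcal/mol between the minima at the two ends of the path, in electronic energy at B3LYP-D3(BJ)/def2-SVP in the gas phase.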